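The structures as drawn are `FC(F)(c1nc(N2CCC([CH2:1]C2)C)c(cc1)CNC(=O)[C@@H](C)c1cc2c(cc1)CCC2)F.c1ccc2c(C(=O)[N:2](C2=O)[O:7])c1>>c1c(CNC([C@H](c2cc3c(CCC3)cc2)C)=O)c(N2C[CH:1][C@H](CC2)C)nc(c1)C(F)(F)F.c1c2c(C(=O)[N:2]([OH:7])C2=O)ccc1`. In the substrate, C1 is a ring methylene of a piperidine whose nitrogen carries a pyridine ring with a trifluoromethyl group. One neighbour of C1 is the ring carbon bearing the methyl group, and the other is a methylene bound to the ring nitrogen. In the phthalimide oxyl, O7 sits on N2, and N2 stands between two carbonyl groups. Between the two sides, H1-O7 forms and C1-H1 breaks. In the products, C1 is a radical centre and O7 carries the former H1. The reaction is a hydrogen atom transfer to the phthalimide N-oxyl radical.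

The forecaster reasoned that the ring nitrogen would give a radical at C1 essentially no direct help, since C1 lay beta to it. A mild inductive pull from the nitrogen should slightly disfavour partial positive charge on C1 at the transition state. The forecaster judged C1-H1 to be an unactivated secondary bond that was clearly stronger than the oxygen-hydrogen bond formed in the hydroxyimide. The forecaster concluded that the step should be uphill. The barrier should exceed that cost and should stand above those of benzylic or alpha-amino positions. The forecaster reasoned that an uphill step should have a late transition state, with H1 nearer to O7 than to C1. Both partial bonds at that point should be longer than ordinary ones, and C1-H1 should be the longer of the two.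

The optimised saddle point has 1.22 Å for H1-O7 and 1.30 Å for C1-H1 in the transition structure. Beside these stand C1-H1 measuring 1.09 Å at the reactant end and H1-O7 measuring 0.98 Å at the product end of the path. The blind guess of 1.17 Å for H1-O7 at the saddle turned out 0.05 Å too short. The forecast of 1.35 Å for C1-H1 came out 0.05 Å too long. In the oxyl part of the system, the computation gives an N2-O7 distance of 1.25 Å at the reactant end, N2-O7 measuring 1.33 Å at the saddle point and N2-O7 measuring 1.36 Å at the path's end.

The remaining question is how high the step stands in energy. For the energies, counting starts at the complex of the two partners, in gas-phase electronic energy. A neural network potential named OrbMol v2 supplied both geometries and energies. The potential imitates ωB97M-V with def2-TZVPD. Electronic energies were corrected by a small network taught on related steps at the potential's target DFT level. The step has a 26.0 kcal/mol barrier. The blind guess of 18.0 kcal/mol for the barrier ended up 8.0 kcal/mol too low. The step comes with a reaction energy of 17.7 kcal/mol, between the minima at either end, the products lying together as one complex. A single arrangement and conformer of the partners was followed, and a lower one may exist. Zero-point energy is left out of the electronic energies, while a hydrogen moves in this step. A hydrogen bond that is not drawn joins a hydrogen on nitrogen that stays on its atom to a carbonyl oxygen (two bonds from N2) at all three points.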